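How far along its path does the saddle point of this step lie, and does the step go with its class in that respect?

Start at the reactant end of the path, where every bond is still as drawn on the left of `COCC[C:4]#[CH:2].C[BH:3]C>>COCC/[CH:4]=[CH:2]/[B:3](C)C`. As drawn, from left to right, this step is a hydroboration of an alkyne by a free monomeric borane, boron and hydrogen adding to one side over four centres.

The alkyne is `COCC[C:4]#[CH:2]`. It is a terminal alkyne: C2 is its end carbon and carries one hydrogen, while C4 is its inner carbon, and the triple bond C2-C4 joins the two. C4 bears a chain of two methylene groups that ends in a methoxy group. The carbon bonded to C4 is therefore a methylene carbon, and the ether oxygen lies two carbons away from C4, with a methyl group on its other side. Neither alkyne carbon has a bond to oxygen or boron at this end of the path.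

The borane is `C[BH:3]C`. Its boron atom, B3, carries three substituents: two methyl groups and the hydrogen H3.

Now read across to the product, `COCC/[CH:4]=[CH:2]/[B:3](C)C`. Two bonds form and one breaks. C2-B3 forms and joins the boron to the end carbon of the alkyne. C4-H3 forms and places on the inner carbon the hydrogen that came from boron. B3-H3 breaks. The link C2-C4 is a triple bond in the alkyne and a double bond in the product.

The substituents at the reacting atoms can then be read off the product. C2 bears its original hydrogen and B3. C4 bears the former H3 and the methoxy-ended chain. B3 still carries both methyl groups, and its third substituent is now C2 in place of H3. The chain and B3 are drawn trans across C2-C4. The chain itself is drawn alike on both sides of the reaction, and so are the two methyl groups on boron.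

At B3LYP-D3(BJ)/def2-SVP in the gas phase: electronic energies, counted from the complex of the two partners; a bond's progress is the share made of its change in Wiberg bond order between the path's two ends. 5.2 kcal/mol up to the saddle point, -48.3 kcal/mol from end to end of the path. The saddle point in numbers: C2-B3 1.75 Å (bond order 0.58), C4-H3 1.85 Å (bond order 0.13) and B3-H3 1.25 Å (bond order 0.76). At the saddle point the three forming and breaking bonds have come 29% of their way on the mean; its class, 92 steps computed alike, has a median of 28%, with eight of ten from 21% to 34%: this step lies inside that span. These steps split at their median reaction energy, -48.9 kcal/mol: the more downhill half has its saddle points at a median of 26%, the other half at 29%: 3 points apart, the more downhill half the less far along, but step by step the tie is weak (a correlation of +0.27 between reaction energy and progress; under +0.50): in this class the two halves do not part clearly; this step is of the less downhill half. Taken class by class, 167 classes computed alike: the classes' saddle points lie at a median of 26% in the third with the most downhill median reaction energies (-107.9 kcal/mol to -35.0 kcal/mol), 39% in the middle third, 51% in the third at the uphill end (-7.8 kcal/mol to +38.4 kcal/mol); this step's class, at -48.9 kcal/mol, belongs to the first third; for related steps textbooks know this direction, the more downhill the earlier the saddle point, as the Hammond postulate. Within 7 points of the median of this step's class: there lie eight of ten or more of its steps, and so much a next step of the class has to allow for.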